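`CC(C)C/[C:3](=[C:4](\C)[CH3:9])[CH:5]=[O:6]`

Let us begin at the board with the groups around the reacting atoms. The aldehyde carbon C5 carries O6 and is joined to C3. C3 bears an isobutyl group and is double-bonded to C4. C4 bears two methyl groups, and one of them is C9, the carbon that holds H9. The whole reaction we want to think through is `CC(C)C/[C:3](=[C:4](\C)[CH3:9])[CH:5]=[O:6]>>CC(C)C/[C:3]([C:4](C)=[CH2:9])=[CH:5]/[OH:6]`.

As drawn, from left to right, this step is a [1,5] sigmatropic shift of hydrogen from a methyl group, cis to the carbonyl group, to the oxygen of an enone or enal, giving a dienol.

Reading the two sides against each other, we see that H9-C9 breaks and H9-O6 forms. In the same step C9-C4 rises to a double bond, C3-C5 rises to a double bond, C4-C3 drops to a single bond and C5-O6 drops to a single bond.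

Let us set down what a forecaster expected from these structures alone. The forecaster pictured one cyclic migration with no intermediate, and it concluded that the path would run in a single stage. The forecaster reasoned that the hydrogen would sit roughly midway between its two termini at the saddle point, so the two bond changes should go together. The forecaster expected a symmetric cyclic array with the hydrogen shared by both termini, and it judged the transition state central. The forecaster reasoned that the barrier would come from the hydrogen bridging two centres while the pi system reorganised, and it judged that the oxygen terminus would lower that barrier somewhat.

Now we walk along the path, and two conventions go on the board. Barriers are counted from the minimum at the reactant end of the path; unless something else is named they are given in electronic energy, in the gas phase, at B3LYP-D3(BJ)/def2-SVP. The charges are IAO charges and the bond orders are of Wiberg's kind, in the IAO basis.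

Where does the transition state lie? The transition state lies at 44% of the stretch of the path in which the bonds change.

Let us read H9-O6 and H9-C9 at that saddle point. 44% into the stretch of the path in which the bonds change, the electronic energy at B3LYP-D3(BJ)/def2-SVP in the gas phase stands at 26.7 kcal/mol above the minimum at the reactant end of the path; H9-O6 is 1.25 Å long (bond order 0.42), H9-C9 is 1.39 Å long (0.44).

How do H9-C9 and H9-O6 compare there? At the transition state, H9-C9 and H9-O6 are about equally far along.

As for the sequence, the blind forecast that the two bonds would change together along the path is left without a verdict here.

The blind forecast that the transition state would be central holds: judged by how far the bond changes have come at the transition state, 53% on average (under 40% early, over 60% late), the transition state is central; the per cent of the stretch says where it lies on the way, which is another measure.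

Now we ask how high this saddle point stands. For its height we have a barrier of 29.5 kcal/mol in electronic energy above the minimum at the reactant end of the path at ωB97M-V/def2-TZVP//B3LYP-D3(BJ)/def2-SVP in the gas phase. The path's own figure is a barrier of 26.7 kcal/mol in electronic energy above the minimum at the reactant end of the path at B3LYP-D3(BJ)/def2-SVP in the gas phase. The blind forecast of 38.0 kcal/mol for the barrier in electronic energy above the minimum at the reactant end of the path at B3LYP-D3(BJ)/def2-SVP in the gas phase came out 11.3 kcal/mol too high.

On the shape of the path, the blind forecast that the path would run in one stage holds: the path runs in one stage.

Next we look at H9-O6 and H9-C9 once more, close to the end of the stretch. 96% into the stretch of the path in which the bonds change, the electronic energy at B3LYP-D3(BJ)/def2-SVP in the gas phase stands at 13.5 kcal/mol above the minimum at the reactant end of the path; H9-O6 is 0.98 Å long (bond order 0.77), H9-C9 is 1.88 Å long (0.07).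

At 96% of that stretch the path is not yet at its end: the energy there lies 4.2 kcal/mol above the minimum at the product end of the path. We end with a reaction energy in electronic energy between the minima at the two ends of the path at B3LYP-D3(BJ)/def2-SVP in the gas phase that comes to 9.3 kcal/mol.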